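`CC[N+:9](=[CH2:4])[O-:1].Fc1cc(F)cc([C:2]#[N:5])c1>>CC[N:9]1[CH2:4][N:5]=[C:2](c2cc(F)cc(F)c2)[O:1]1`

`C1CC1[N+:9](=[CH2:4])[O-:1].Fc1cc(F)cc([C:2]#[N:5])c1>>Fc1cc(F)cc([C:2]2=[N:5][CH2:4][N:9](C3CC3)[O:1]2)c1`

Read from left to right, both reactions drawn here are of one class: each is a 1,3-dipolar cycloaddition of a nitrone to a cyano group.

The single change between the two structures is the group on N9: the ethyl member has an ethyl group there, and the cyclopropyl member has a cyclopropyl group, a ring of three carbons joined to N9 through one of them. In each member one molecule is a nitrone, in which N9 carries a formal positive charge, stands double-bonded to the methylene carbon C4 and holds O1, which carries a formal negative charge. The other molecule is the same in both members: a benzonitrile whose ring bears two fluorine atoms, each meta to the cyano group of C2 and N5. Two bonds form: C4-N5 joins the methylene end of the nitrone to the nitrogen of the cyano group, and O1-C2 joins the nitrone oxygen to the cyano carbon. In the same step C4-N9 drops to a single bond and N5-C2 drops to a double bond. No bond is drawn as breaking. The varied group is attached to N9, which forms no new bond and is bonded to C4 and O1, the two nitrone atoms that do. Each product is an uncharged ring of five atoms, running O1, N9, C4, N5, C2. In it C2 bears the difluorophenyl ring, and N9 keeps the ethyl or cyclopropyl group.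

The barriers are given in electronic energy, all of them at B3LYP-D3(BJ)/def2-SVP; no lower barrier is named where the two lie within 1.0 kcal/mol; the two barriers have the same kind of zero: the separated molecules; each structure is the one optimised in the gas phase, with the solvent model added by a single-point calculation.

The ethyl member's barrier stands at 6.9 kcal/mol and the cyclopropyl member's at 8.6 kcal/mol in the gas phase; between the two lies a gap of 1.7 kcal/mol, the ethyl member being the lower.

The ethyl member comes to a barrier of 11.6 kcal/mol in a conductor-like polarizable continuum model of acetonitrile, the cyclopropyl member to one of 12.9 kcal/mol; the ethyl member's is the lower by 1.3 kcal/mol.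

From the gas phase to the conductor-like model of acetonitrile the ethyl member's barrier moves by +4.7 kcal/mol and the cyclopropyl member's by +4.3 kcal/mol; the gap, the cyclopropyl member's barrier less the ethyl member's, goes from +1.7 kcal/mol to +1.3 kcal/mol: a move of 0.4 kcal/mol.

With 36 pairs of 31 reactions of this class counted, a barrier's move has a median size of 4.1 kcal/mol, a gap's move one of 1.1 kcal/mol, and eight of ten gaps move by no more than 2.8 kcal/mol; where the gap is called in the gas phase, in 26 pairs, the order holds in the conductor-like model of acetonitrile in 23, turns in none and is too close to call in 3; the count takes in this pair too.

As for a further pair of this class, carry the gap over from the gas phase to the conductor-like model of acetonitrile unchanged and allow 2.8 kcal/mol, which covers eight cases of ten; the barriers themselves move at least twice as far: 4.1 kcal/mol in the median against 1.1 kcal/mol; none of these numbers says how accurate the continuum model is.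

Here the gap moves by 0.4 kcal/mol, which is within the allowance of 2.8 kcal/mol; the ethyl member has the lower barrier in the gas phase and in the conductor-like model of acetonitrile alike: the order holds.

How often such an estimate holds was counted on some computed cases of the class; for further cases it may hold less often.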